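`c1ccc([N+:4](=[CH2:3])[O-:9])cc1.C/[CH:2]=[CH:1]/C(F)(F)F`

As drawn, the nitrone carries a phenyl group on N4, which bears the formal positive charge; O9 bears the formal negative charge, and C3 is a methylene end with two hydrogens. The alkene partner is drawn trans: C2 bears a methyl group and C1 bears a trifluoromethyl group, each with one hydrogen besides. The reaction is `c1ccc([N+:4](=[CH2:3])[O-:9])cc1.C/[CH:2]=[CH:1]/C(F)(F)F>>C[C@@H:2]1[O:9][N:4](c2ccccc2)[CH2:3][C@H:1]1C(F)(F)F`. The step drawn here, read from left to right, is a 1,3-dipolar cycloaddition of a nitrone to an alkene.

Two bonds form, C3-C1 and O9-C2, and a five-membered ring closes through C1, C2, O9, N4 and C3. C3-N4 drops to a single bond; C1-C2 drops to a single bond. In the ring as drawn, the methyl group stands on the carbon bonded to O9 and the trifluoromethyl group on the carbon bonded to C3, with the phenyl group still on N4. The formal charges on N4 and O9 are gone in the drawn product. The transition state on this path is endo, with the methyl group as the reference group. The structures alone leave open where that transition state lies and what course the two new bonds take; the calculation speaks to both.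

In what follows, unless the sentence names something else, read every energy as electronic energy at B3LYP-D3(BJ)/def2-SVP in the gas phase and every barrier as measured from the complex of the two partners. Likewise, the charges are IAO charges and the bond orders are of Wiberg's kind, in the IAO basis.

Two pairs of atoms carry the change, C3 with C1 and O9 with C2. Once 1% of the stretch of the path in which the bonds change lies behind, the electronic energy at B3LYP-D3(BJ)/def2-SVP in the gas phase has come to 4.1 kcal/mol above the complex of the two partners; C3-C1 measures 2.87 Å (bond order 0.04), O9-C2 measures 2.63 Å (0.06).

Where does the transition state lie? The transition state comes at 51% of the stretch of the path in which the bonds change. How high is that saddle point? The calculation gives an 11.3 kcal/mol barrier at B3LYP-D3(BJ)/def2-SVP in the gas phase, in electronic energy, above the complex of the two partners. Beside that value stands a 14.6 kcal/mol barrier at ωB97M-V/def2-TZVP//B3LYP-D3(BJ)/def2-SVP in the gas phase, in electronic energy, above the complex of the two partners.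

How far have the two forming bonds come there? The two forming bonds have made 35% of their change in bond order at the transition state, on average: by that measure (under 40% early, over 60% late) it is early; where it lies on the way, in per cent of the stretch, is another measure. Which of C3-C1 and O9-C2 has come further? C3-C1 and O9-C2 are about equally far along at the transition state.

Do C3-C1 and O9-C2 change together or one after the other? Along the path C3-C1 and O9-C2 change together. In figures, C3-C1 reaches half of its change at 60% of the stretch of the path in which the bonds change, and O9-C2 reaches half of its change at 62% of that stretch. Along the path the bonds change in one stage.

C3-C1 and O9-C2 can be read once more near the close of the stretch. Once 99% of the stretch of the path in which the bonds change lies behind, the electronic energy at B3LYP-D3(BJ)/def2-SVP in the gas phase has come to 19.8 kcal/mol below the complex of the two partners; C3-C1 measures 1.62 Å (bond order 0.93), O9-C2 measures 1.58 Å (0.85). The path goes on beyond the point at 99% of that stretch: the energy there is still 9.1 kcal/mol above the minimum at the product end of the path. For the whole step the computed figure is a reaction energy of -28.9 kcal/mol at B3LYP-D3(BJ)/def2-SVP in the gas phase, in electronic energy, between the minima at the two ends of the path.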